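The bonds to make in `C[CH:5]=[C:6]=O.O=[C:3]=[CH:7]F>>C[C@H:5]1[C:6](=O)[C@H:7](F)[C:3]1=O` are C5-C3 and C6-C7; the bonds that give up order are C5-C6 and C7-C3. As drawn, from left to right, this step is a [2+2] cycloaddition of two ketenes to a cyclobutane-1,3-dione.

Note to self on who is who. The molecule on the left, `C[CH:5]=[C:6]=O`, is methylketene. Its central carbon is C6, which carries a doubly bonded oxygen and is double-bonded to C5 on the other side. C5 is the end carbon, and it carries one methyl group and one hydrogen. The molecule on the right, `O=[C:3]=[CH:7]F`, is fluoroketene. Its central carbon is C3, again with a doubly bonded oxygen, and C3 is double-bonded to C7. C7 is the end carbon here, with one fluorine and one hydrogen.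

Now the pairing, which is easy to get backwards. C5-C3 forms between the methyl-bearing end of one molecule and the central carbon of the other. C6-C7 forms between the central carbon of the first molecule and the fluorine-bearing end of the second. So two bonds form, each joining an end carbon to a central carbon. C5-C6 drops to a single bond, and C7-C3 drops to a single bond. Both carbon-oxygen double bonds are drawn on each side of the arrow. Nothing leaves: the drawn product has every atom of both molecules.

What is new in `C[C@H:5]1[C:6](=O)[C@H:7](F)[C:3]1=O` is a four-membered all-carbon ring. Its two carbonyl carbons, C6 and C3, are linked through C5 on one side and through C7 on the other. C5 now bears the methyl group and a hydrogen, C7 the fluorine and a hydrogen, and both are drawn as defined stereocentres.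

On geometries from B3LYP-D3(BJ)/def2-SVP throughout: electronic energies in the gas phase, with barriers from the separated molecules. From M06-2X/def2-TZVP to ωB97M-V/def2-TZVP this step's barrier goes from 7.9 kcal/mol to 7.8 kcal/mol: by -0.1 kcal/mol. Among the 99 steps of its class computed alike the median move is -0.4 kcal/mol; between -1.3 kcal/mol and +0.2 kcal/mol lie eight of ten: this step lies inside that span. A small median move, -0.4 kcal/mol: on a next step of this class computed alike allow for 0.9 kcal/mol around the barrier at M06-2X/def2-TZVP with the median added: so near the sum came to the barrier at ωB97M-V/def2-TZVP in eight of ten or more of these steps. For this step too the sum came within the allowance: 7.5 kcal/mol, 0.3 kcal/mol from its barrier at ωB97M-V/def2-TZVP.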